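`CS[C:5](=[S:1])[O:3][C@@H:4](CCc1ccco1)[CH3:8]`

Six atoms make up the ring at the saddle point, S1, C5, O3, C4, C8 and H8, in the step `CS[C:5](=[S:1])[O:3][C@@H:4](CCc1ccco1)[CH3:8]>>CS[C:5]([SH:1])=[O:3].c1coc(CC[CH:4]=[CH2:8])c1`. The step drawn here, read from left to right, is a Chugaev elimination.

Notes to self, reading the left side atom by atom. C5 carries S1 as a double bond, a methylthio group and O3. O3 links C5 to C4. C4 holds the methyl carbon C8, one hydrogen and a two-carbon chain that ends in a furan ring, and H8 is one of the hydrogens on C8. On the right, the former H8 sits on S1 in `CSC(=O)S`, and the chain with its five-membered ring stands untouched in the alkene `C=CCCc1ccco1`.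

So the bookkeeping runs like this. H8-S1 forms. H8-C8 breaks, and C4-O3 breaks. C8-C4 rises to a double bond, O3-C5 rises to a double bond, and C5-S1 drops to a single bond.

The saddle point and the minima on both sides were optimised at B3LYP-D3(BJ)/def2-SVP. Every other level in these notes is a single point on those geometries. Open questions: how high is the barrier at the geometry's own level, and what does each other level give for it? How far apart do the numbers sit when the basis set changes, and when the functional changes?

The setting, unless another is named: electronic energy, B3LYP-D3(BJ)/def2-SVP, the gas phase, with a barrier measured from the reactant at its lowest located minimum. For this step the calculation finds a 35.0 kcal/mol barrier above the reactant at its lowest located minimum, in electronic energy at B3LYP-D3(BJ)/def2-SVP in the gas phase. Alongside it stands a reaction energy of 20.0 kcal/mol between the separate, relaxed molecules of the two sides, in electronic energy at B3LYP-D3(BJ)/def2-SVP in the gas phase.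

Basis set next, keeping the functional: B3LYP-D3(BJ)/def2-TZVP. The step now carries a 34.0 kcal/mol barrier above the reactant at its lowest located minimum, in electronic energy at B3LYP-D3(BJ)/def2-TZVP//B3LYP-D3(BJ)/def2-SVP in the gas phase. The balance between the two sides comes to a reaction energy of 13.1 kcal/mol between the separate, relaxed molecules of the two sides, in electronic energy at B3LYP-D3(BJ)/def2-TZVP//B3LYP-D3(BJ)/def2-SVP in the gas phase. Going from B3LYP-D3(BJ)/def2-SVP to B3LYP-D3(BJ)/def2-TZVP//B3LYP-D3(BJ)/def2-SVP, in electronic energy in the gas phase, moves the barrier, counted from the reactant at its lowest located minimum, by 1.0 kcal/mol: the two values count as about the same.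

Now a second functional, with two basis sets, starting from M06-2X/6-31G(d). Here the calculation arrives at a 46.2 kcal/mol barrier above the reactant at its lowest located minimum, in electronic energy at M06-2X/6-31G(d)//B3LYP-D3(BJ)/def2-SVP in the gas phase. The companion figure for the two sides is a reaction energy of 26.1 kcal/mol between the separate, relaxed molecules of the two sides, in electronic energy at M06-2X/6-31G(d)//B3LYP-D3(BJ)/def2-SVP in the gas phase. Going from B3LYP-D3(BJ)/def2-SVP to M06-2X/6-31G(d)//B3LYP-D3(BJ)/def2-SVP, in electronic energy in the gas phase, raises the barrier, counted from the reactant at its lowest located minimum, by 11.2 kcal/mol.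

Last entry in my notes: the step has a 44.0 kcal/mol barrier above the reactant at its lowest located minimum, in electronic energy at M06-2X/def2-TZVP//B3LYP-D3(BJ)/def2-SVP in the gas phase. For the two sides there is a reaction energy of 17.4 kcal/mol between the separate, relaxed molecules of the two sides, in electronic energy at M06-2X/def2-TZVP//B3LYP-D3(BJ)/def2-SVP in the gas phase. Going from B3LYP-D3(BJ)/def2-SVP to M06-2X/def2-TZVP//B3LYP-D3(BJ)/def2-SVP, in electronic energy in the gas phase, raises the barrier, counted from the reactant at its lowest located minimum, by 9.0 kcal/mol.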